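The job in `CC(=O)[C:7]#[N+:8][N-:4]C.Clc1cccc([C:5]#[N:1])c1>>CC(=O)[c:7]1[n:8][n:4](C)[c:5](-c2cccc(Cl)c2)[n:1]1` is to make two new bonds, C7-N1 and N4-C5, each joining an end of one molecule to an end of the other, and to break none outright. One molecule is a short open chain with C7, N8 and N4 in a row. C7 is triple-bonded to N8, which carries a formal positive charge, and N8 is singly bonded to N4, which carries a formal negative charge. C7 bears an acetyl group, attached through its carbonyl carbon, and N4 bears a methyl group. The other molecule is a benzene ring with a chlorine atom and a cyano group meta to each other. Its cyano group is C5 triple-bonded to N1, with C5 attached to the ring and N1 at the open end. C7-N8 and N1-C5 are drawn triple at the start and stand as ring bonds at the end. The product carries a new five-membered ring of three nitrogen atoms and two carbon atoms. C7 now bears N1 as well as N8, and C5 bears N4 and N1 beside the chlorophenyl ring. N4 is bonded to N8, C5 and its methyl group, and the formal charges of the chain are gone.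

As drawn, this reaction is a 1,3-dipolar cycloaddition of a nitrile imine to a nitrile; a card (a summary in numbers, counted over reactions of one class) of that class is counted over 55 such reactions that we have computed ourselves; all of them pair a nitrile imine with a nitrile whose cyano group stands on a saturated carbon or an aromatic ring, a cyanoformate ester, a carbamoyl cyanide, a sulfonyl cyanide, or an N,N-disubstituted cyanamide. The setting: electronic energy, ωB97M-V/def2-TZVP//B3LYP-D3(BJ)/def2-SVP, the gas phase; a barrier is measured from the separated molecules. Half of the card's barriers lie under 5.7 kcal/mol, half over it; the middle eight tenths reach from 2.1 kcal/mol to 8.5 kcal/mol. Estimating each member by the median of all the others gives a mean absolute error of 2.3 kcal/mol, and 47% of the members come out within two kcal/mol. Estimated from the other members alone, this reaction's barrier is 5.6 kcal/mol. For this reaction the calculation gives a barrier of 7.1 kcal/mol. Against the card's middle eight tenths this barrier lies inside the span. 1.5 kcal/mol too low: so the estimate came out, a miss smaller than the card's mean error of 2.3 kcal/mol. At the saddle point, C7-N1 measures 1.96 Å to 2.38 Å in eight of ten of the card's reactions, 2.11 Å by the card's estimate and 2.08 Å in the calculation; N4-C5 measures 2.14 Å to 2.70 Å in eight of ten of the card's reactions, 2.34 Å by the card's estimate and 2.41 Å in the calculation. Of the two forming bonds, estimate and calculation have the same one as the longer: N4-C5.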